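Student: When the acetylene hydrogen and the acetylene carbon both end up on the other molecule, what happens along the way, and how high is the climb?

Let us begin at the reactant end of the path, with both molecules still intact. One partner is `C[C:8](C)=[N+:7]=[CH-:4]`. It has a chain of three atoms: C8, which carries two methyl groups, then N7 with a formal positive charge, then C4 with one hydrogen and a formal negative charge. The other partner is `C#[CH:1]`, acetylene, of which we label one carbon, C1, and the hydrogen on it, H1. The product is `C#[C:1][C:8](C)(C)[N:7]=[CH2:4]`. Compare the drawings atom by atom. H1 has left C1 and now sits on C4, which has become a methylene end doubly bonded to N7. C1, still part of its triple bond, is now attached to C8, which has four single bonds. In bond terms: C4-H1 forms, C8-C1 forms, and C1-H1 breaks. The two ends of the three-atom chain each take one piece of the acetylene.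

That leaves several open questions. Does H1 let go of C1 as it is taken up by C4, or is there a gap between the two events? Where on the path does the transition state lie? How much energy does it cost to get there?

Two conventions are needed for reading what comes next. For the bonding measures, the bond orders are of Wiberg's kind, in the IAO basis and the charges are IAO charges. For the energies, the level is B3LYP-D3(BJ)/def2-SVP in the gas phase and the energies are given in electronic energy, unless something else is named; a barrier is counted from the complex of the two partners.

Now walk along the path. Near the start of the stretch, look at the distance from H1 to C4, the distance from C1 to C8, and the state of the acetylene bond to H1. In the calculation, 5% into the stretch of the path in which the bonds change, the electronic energy at B3LYP-D3(BJ)/def2-SVP in the gas phase stands at 7.6 kcal/mol above the complex of the two partners; C4-H1 is 1.96 Å long (bond order 0.08), C8-C1 is 2.50 Å long (0.07), C1-H1 is 1.09 Å long (0.86).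

The next thing to ask is where the top of the climb stands. According to the computed path, the transition state comes at 50% of the stretch of the path in which the bonds change. The climb to that point comes out as a barrier in electronic energy above the complex of the two partners at B3LYP-D3(BJ)/def2-SVP in the gas phase that comes to 17.8 kcal/mol. A second energy evaluation on the same geometries yields a barrier in electronic energy above the complex of the two partners at ωB97M-V/def2-TZVP//B3LYP-D3(BJ)/def2-SVP in the gas phase that comes to 20.9 kcal/mol.

Beyond the top, look again at the same three contacts, and ask in particular which carbon now holds H1. There, 75% into the stretch of the path in which the bonds change, the electronic energy at B3LYP-D3(BJ)/def2-SVP in the gas phase stands at 2.5 kcal/mol below the complex of the two partners; C4-H1 is 1.15 Å long (bond order 0.81), C8-C1 is 1.88 Å long (0.72), C1-H1 is 1.72 Å long (0.14).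

Set the lengths and bond orders at this point beside those at the point near the start and read off for yourself what each of the three bonds has done in between.

Your remaining question concerned the hydrogen: is its release from C1 tied to its capture by C4? The bond orders followed over the whole stretch settle this, and along the path C4-H1 and C1-H1 change together.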